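The bonds to be made and broken are named by the atom labels of `C[C:6]#[N+:7][S-:4].CC(C)(C)[C:8]#[CH:2]>>CC(C)(C)[c:8]1[s:4][n:7][c:6](C)[cH:2]1`. As drawn, from left to right, this step is a 1,3-dipolar cycloaddition of a nitrile sulfide to an alkyne. Two bonds form, C6-C2 and S4-C8, and none breaks outright; the other two changes, in C6-N7 and C2-C8, are changes of bond order. The nitrile sulfide `C[C:6]#[N+:7][S-:4]` is built on the chain of C6, N7 and S4. C6 carries a methyl group and is joined to N7 by a triple bond. N7 bears the formal positive charge, and S4, the end of the chain, bears the formal negative charge. The alkyne `CC(C)(C)[C:8]#[CH:2]` is terminal: C2 carries the one hydrogen, C8 carries a tert-butyl group, and a triple bond joins the two. The nitrile sulfide offers C6 and S4 as its reacting ends, and the alkyne offers C2 and C8. The two ends of each molecule differ, which leaves two ways of pairing them. The reaction as drawn takes one of these: carbon C6 is joined to C2, the carbon with the hydrogen, and sulfur S4 is joined to C8, the carbon with the tert-butyl group. The bond between sulfur and nitrogen is drawn single on both sides. In a Kekulé drawing of the product, C6-N7 and C2-C8 are double bonds where the reactants have triple bonds. The product `CC(C)(C)[c:8]1[s:4][n:7][c:6](C)[cH:2]1` is neutral and holds a new five-membered isothiazole ring, closed by the two new bonds; C6 keeps its methyl group, C2 its hydrogen and C8 its tert-butyl group. Electronic energies in the gas phase, barriers from the separated molecules; both levels on geometries from B3LYP-D3(BJ)/def2-SVP. The barrier of this step: 12.8 kcal/mol at M06-2X/def2-TZVP; 11.5 kcal/mol at ωB97M-V/def2-TZVP; the move, -1.3 kcal/mol. For that change the class's median is -1.8 kcal/mol over 298 steps computed alike; eight of ten lie between -2.5 kcal/mol and -1.2 kcal/mol; this step lies inside that span. A next step of this class computed alike: its barrier at M06-2X/def2-TZVP plus the class's median, give or take 0.7 kcal/mol, is what to expect at ωB97M-V/def2-TZVP: it held in eight of ten or more of these steps. For this step too the sum came within the allowance: 11.0 kcal/mol, 0.5 kcal/mol from its barrier at ωB97M-V/def2-TZVP.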